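`Br[C:9]#[N+:7][O-:4].O=C1C=CC(=O)N1C[CH:8]=[CH2:5]`
`Br[C:9]#[N+:7][O-:4].C=CCN1C(=O)[CH:1]=[CH:3]C1=O`

Let us begin with what the three paths share. You start from the same two molecules every time, `Br[C:9]#[N+:7][O-:4]` and `C=CCN1C(=O)C=CC1=O`. In the bromine compound, C9 carries the bromine and is joined to N7, and N7 is joined to O4. The partner holds two carbon-carbon double bonds: one in its five-membered ring, the other in the three-carbon chain on the ring nitrogen. Whichever double bond reacts, two bonds form, one from C9 and one from O4, each to one of its carbons, so a new five-membered ring closes through C9, N7, O4 and those two carbons. At the transition state, on every path, the reacting atoms form a ring of five atoms.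

Where, then, is the fork? It lies in which double bond reacts, and which way round. In the chain, C5 is the end carbon and C8 its neighbour. Path 2 is `Br[C:9]#[N+:7][O-:4].O=C1C=CC(=O)N1C[CH:8]=[CH2:5]>>O=C1C=CC(=O)N1C[C@H:8]1[C:9](Br)=[N:7][O:4][CH2:5]1`: C9-C8 and O4-C5 form, and you arrive at `O=C1C=CC(=O)N1C[C@@H:8]1[CH2:5][O:4][N:7]=[C:9]1Br`. Path 3 takes the double bond of the ring: C9-C1 and O4-C3 form, you arrive at `C=CCN1C(=O)[C@H:1]2[C:9](Br)=[N:7][O:4][C@H:3]2C1=O`, and the chain keeps its double bond. Path 1 goes back to the chain and turns the partner round: C9-C5 and O4-C8 form, and you arrive at `O=C1C=CC(=O)N1C[C@@H]1CC(Br)=NO1`.

That leaves you three questions. How far have the new bonds come at each transition state? How high is each barrier? And what happens to the reaction energy across the three?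

What follows is electronic energy at ωB97M-V/def2-TZVP on geometries from B3LYP-D3(BJ)/def2-SVP in the gas phase wherever nothing else is named, with each barrier counted from the separated molecules. By bond order is meant the Wiberg bond order in the IAO basis, by charge the IAO charge, at B3LYP-D3(BJ)/def2-SVP.

So, how far along are the saddle points? The transition state is early in all three paths.

Take path 2: the two forming bonds have made 25% of their change in bond order on average at the transition state of path 2, and the structure has a synchronicity of 0.92 at the transition state of path 2. At the new carbon-carbon bond you meet C9 with a charge of -0.12 e at the transition state of path 2, paired with C8 with a charge of -0.15 e. At the new carbon-oxygen bond you meet O4 with a charge of -0.30 e, paired with C5 with a charge of -0.25 e.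

Now path 3: the two forming bonds have made 24% of their change in bond order on average at the transition state of path 3, and the structure has a synchronicity of 0.88 at the transition state of path 3. The new carbon-carbon bond joins C9 with a charge of -0.11 e at the transition state of path 3 to C1 with a charge of -0.20 e. The new carbon-oxygen bond joins O4 with a charge of -0.28 e to C3 with a charge of -0.15 e.

And path 1: the two forming bonds have made 24% of their change in bond order on average at the transition state of path 1, and the structure has a synchronicity of 0.83 at the transition state of path 1. Here the new carbon-carbon bond joins C9 with a charge of -0.10 e at the transition state of path 1 to C5 with a charge of -0.29 e. The new carbon-oxygen bond joins O4 with a charge of -0.33 e to C8 with a charge of -0.11 e.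

How high, then, is each barrier? In rising order of the barrier in electronic energy above the separated molecules at ωB97M-V/def2-TZVP//B3LYP-D3(BJ)/def2-SVP in the gas phase: path 3, 6.5 kcal/mol; path 1, 8.1 kcal/mol; path 2, 9.5 kcal/mol.

Set path 1 and path 3 side by side: the barrier in electronic energy above the separated molecules at ωB97M-V/def2-TZVP//B3LYP-D3(BJ)/def2-SVP in the gas phase of path 3 lies 1.6 kcal/mol below that of path 1, and path 3 is favoured over path 1, of the paths computed. Then bring in path 2: the barrier in electronic energy above the separated molecules at ωB97M-V/def2-TZVP//B3LYP-D3(BJ)/def2-SVP in the gas phase of path 3 lies 3.0 kcal/mol below that of path 2. For you to set beside these, the same three transition states come to a barrier of 1.1 kcal/mol in electronic energy above the separated molecules at B3LYP-D3(BJ)/def2-SVP in the gas phase on path 3, a barrier of 2.5 kcal/mol in electronic energy above the separated molecules at B3LYP-D3(BJ)/def2-SVP in the gas phase on path 1 and a barrier of 4.2 kcal/mol in electronic energy above the separated molecules at B3LYP-D3(BJ)/def2-SVP in the gas phase on path 2.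

Now the reaction energies. In rising order of the reaction energy in electronic energy between the separate, relaxed molecules of the two sides at ωB97M-V/def2-TZVP//B3LYP-D3(BJ)/def2-SVP in the gas phase: path 1, -60.9 kcal/mol; path 2, -58.8 kcal/mol; path 3, -55.6 kcal/mol.

Does the reaction energy go along with the barrier here?

Among the three paths, in two of the three pairs that differ in both, the lower barrier in electronic energy above the separated molecules at ωB97M-V/def2-TZVP//B3LYP-D3(BJ)/def2-SVP in the gas phase goes with the higher reaction energy between the separate, relaxed molecules of the two sides, in the other one with the lower: the two do not go one way together.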